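At the saddle point of `C=C[N:2]=[N+:6]=[N-:7].C/[CH:8]=[CH:3]/C>>C=C[N:2]1[N:6]=[N:7][C@@H:3](C)[C@@H:8]1C`, the reacting atoms form a ring of five atoms: N2, N6 and N7 of the azide chain, and C3 and C8 of the alkene. As drawn, from left to right, this step is a 1,3-dipolar cycloaddition of an azide to an alkene. In the drawn reactants, N2 carries a vinyl group and is joined by a double bond to N6, which bears the positive formal charge, while N7 at the end of the chain bears the negative one. C3 and C8 each carry one methyl group, and a double bond joins them. The drawn product has two new bonds, N2-C8 and N7-C3, which close a five-membered ring, and its atoms carry no formal charge. N2-N6 drops to a single bond, and C8-C3 drops to a single bond. N6-N7 is drawn double on both sides.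

How high is the barrier to this saddle point, and by how much does that number differ from one level of theory to another? What reaction energy does each level give? The saddle point and the minima on both sides were optimised at B3LYP-D3(BJ)/def2-SVP, and each other level here is a single point on those geometries. The level is B3LYP-D3(BJ)/def2-SVP in the gas phase, the energies are given in electronic energy and a barrier is counted from the separated molecules, unless something else is named. The calculation gives a 14.1 kcal/mol barrier at B3LYP-D3(BJ)/def2-SVP in the gas phase, in electronic energy, above the separated molecules. The step as a whole comes to a -31.1 kcal/mol reaction energy at B3LYP-D3(BJ)/def2-SVP in the gas phase, in electronic energy, between the separate, relaxed molecules of the two sides.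

The first single point leaves out the dispersion term. Its result for the saddle point is a 20.8 kcal/mol barrier at B3LYP/def2-SVP//B3LYP-D3(BJ)/def2-SVP in the gas phase, in electronic energy, above the separated molecules. For the step as a whole, the same single point yields a -24.2 kcal/mol reaction energy at B3LYP/def2-SVP//B3LYP-D3(BJ)/def2-SVP in the gas phase, in electronic energy, between the separate, relaxed molecules of the two sides. At B3LYP-D3(BJ)/def2-SVP, in electronic energy, the D3(BJ) dispersion term lowers the barrier, counted from the separated molecules, by 6.7 kcal/mol.

The second single point keeps the dispersion term and changes the basis set. Its result for the saddle point is a 12.8 kcal/mol barrier at B3LYP-D3(BJ)/6-31G(d)//B3LYP-D3(BJ)/def2-SVP in the gas phase, in electronic energy, above the separated molecules. The step as a whole comes to a -33.0 kcal/mol reaction energy at B3LYP-D3(BJ)/6-31G(d)//B3LYP-D3(BJ)/def2-SVP in the gas phase, in electronic energy, between the separate, relaxed molecules of the two sides. In electronic energy in the gas phase, the change from B3LYP-D3(BJ)/def2-SVP to B3LYP-D3(BJ)/6-31G(d)//B3LYP-D3(BJ)/def2-SVP lowers the barrier, counted from the separated molecules, by 1.3 kcal/mol.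

The third single point changes both the functional and the basis set. Its result for the saddle point is a 20.9 kcal/mol barrier at ωB97M-V/def2-TZVP//B3LYP-D3(BJ)/def2-SVP in the gas phase, in electronic energy, above the separated molecules. For the step as a whole, this single point yields a -34.2 kcal/mol reaction energy at ωB97M-V/def2-TZVP//B3LYP-D3(BJ)/def2-SVP in the gas phase, in electronic energy, between the separate, relaxed molecules of the two sides. In electronic energy in the gas phase, the change from B3LYP-D3(BJ)/def2-SVP to ωB97M-V/def2-TZVP//B3LYP-D3(BJ)/def2-SVP raises the barrier, counted from the separated molecules, by 6.8 kcal/mol.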